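Let us start with what we can read straight off the board. On the left we draw the diene `C1=CCC=C1`, a ring of five carbons, and in its labelled form it is `C1[CH:1]=[CH:2][CH:7]=[CH:6]1`. The two double bonds are C1-C2 and C7-C6, and they are joined through the single bond C2-C7. C1 and C6 are the two ends of the diene. Each of them sits next to the ring's methylene carbon, which carries no label of ours, and none of the bonds of that carbon changes.

On the right we draw the alkene `C=CC(N)=O`, labelled `NC(=O)[CH:5]=[CH2:3]`. Its double bond is C3-C5. C3 is a bare methylene end, with nothing on it but hydrogens. C5 bears the amide group, and the carbonyl carbon of that group is joined directly to C5. One reacting carbon of the alkene carries a substituent and the other carries none, while the two ends of the diene are alike as drawn.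

Now we join the two molecules. Two new bonds form in the same step, C1-C3 and C6-C5. C2-C7 rises to a double bond. C1-C2, C7-C6 and C3-C5 each drop to a single bond. On the board the whole step reads `C1[CH:1]=[CH:2][CH:7]=[CH:6]1.NC(=O)[CH:5]=[CH2:3]>>NC(=O)[C@H:5]1[C@@H:6]2C[C@@H:1]([CH:2]=[CH:7]2)[CH2:3]1`. The transition state has the reacting atoms in a ring of six atoms, and the amide carbonyl group is s-cis to the C3-C5 double bond on each path.

Where, then, is the fork? Both paths make and change exactly the same bonds, and they go by two names. The endo path ends at `NC(=O)[C@@H:5]1[CH2:3][C@@H:1]2[CH:2]=[CH:7][C@H:6]1C2` and the exo path ends at `NC(=O)[C@@H:5]1[CH2:3][C@H:1]2[CH:2]=[CH:7][C@@H:6]1C2`. As drawn, these two have the same connections and differ in the configuration marks at C1 and C6.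

The forecaster reasoned that the endo arrangement would put the carbonyl carbon of the amide over C2 and C7. It reasoned that an orbital contact there would stabilise the transition state. The forecaster thought that the exo arrangement would forgo this contact. The forecaster expected that the endo path would have the lower barrier.

What follows is electronic energy at ωB97M-V/def2-TZVP on geometries from B3LYP-D3(BJ)/def2-SVP in the gas phase wherever nothing else is named, with each barrier counted from the separated molecules. For the two barriers, the blind forecast that the endo path would have the lower barrier does not hold: the barrier in electronic energy above the separated molecules at ωB97M-V/def2-TZVP//B3LYP-D3(BJ)/def2-SVP in the gas phase on the exo path, 13.2 kcal/mol, and that on the endo path, 13.3 kcal/mol, are about the same.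

We write the gap beside them on the board: the barrier in electronic energy above the separated molecules at ωB97M-V/def2-TZVP//B3LYP-D3(BJ)/def2-SVP in the gas phase of the endo path and that of the exo path lie 0.1 kcal/mol apart, which counts as about the same. On this computed pair, the exo path and the endo path lie too close to name a winner.

Next we look at where each path ends. The reaction energy in electronic energy between the separate, relaxed molecules of the two sides at ωB97M-V/def2-TZVP//B3LYP-D3(BJ)/def2-SVP in the gas phase on the exo path, -30.7 kcal/mol, and that on the endo path, -29.9 kcal/mol, are about the same.

Now back to the saddle points, with one definition on the board: by bond order is meant the Wiberg bond order in the IAO basis, at B3LYP-D3(BJ)/def2-SVP. With that in hand, we ask how C1-C3 and C6-C5 stand on each path. The two paths are about the same in the mean share of their change in bond order that the two forming bonds have made, the share of its change in bond order that C1-C3 has made, the share of its change in bond order that C6-C5 has made and the synchronicity, all at the transition state. As for the position along the path, the transition state is early in both paths.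

We close with a second pair of barriers: the barrier in electronic energy above the separated molecules at B3LYP-D3(BJ)/def2-SVP in the gas phase on the exo path, 7.4 kcal/mol, and that on the endo path, 8.0 kcal/mol, are about the same.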